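Which bonds change in the step `C[Si](C)(C)Oc1ccc[n:9][c:8]1[N:6]=[N+:1]=[N-:4]>>C[Si](C)(C)Oc1ccc[n:9]2[c:8]1[n:6][n:1][n:4]2`, and how high is its barrier?

N9-N4 has to be made, and it is the one bond that forms; as drawn, no bond has to be broken. C8-N6 gains double-bond character on the way to the product. Those labels can be read off the reactant. It is a pyridine ring whose nitrogen, N9, is bonded to C8. C8 carries the azide group through N6, and the chain runs on through N1 to N4 at its free end. As drawn, N1 bears a formal positive charge and N4 a formal negative one. The ring carbon next to C8 on the other side carries the trimethylsilyloxy group, silicon bound to the ring through oxygen, and none of its bonds changes in this step. N4 and N9 are already linked through N1, N6 and C8, so the new bond closes a ring within one molecule and the product is an isomer of the reactant. Counting round that ring gives N9, C8, N6, N1 and N4, five atoms, all of them nitrogen but C8. In the product this five-membered ring is a tetrazole, fused to the six-membered ring, and the two rings share N9 and C8. N9 is then bonded to three ring atoms, and the product carries no formal charges. The open chain has become part of a ring system, and the question left is what that closure costs.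

Each number in a solvent rests on single points at the gas-phase geometries, in electronic energy at B3LYP-D3(BJ)/def2-SVP, and is set against the gas phase; the barrier is counted from the minimum at the reactant end of the path; up to 0.5 kcal/mol counts as about the same. The calculation finds a barrier of 18.0 kcal/mol in the gas phase for this closure. The path joins the open azide chain to the closed ring. In the conductor-like model acetonitrile raises the barrier by 0.4 kcal/mol and toluene raises it by 0.3 kcal/mol: both count as about the same as in the gas phase. In SMD acetonitrile lowers the barrier by 0.3 kcal/mol and toluene lowers it by 0.5 kcal/mol: both count as about the same as in the gas phase. Between the conductor-like model and SMD the barrier differs most for toluene: by 0.8 kcal/mol, SMD's being the lower. The charges are IAO charges. The labelled atoms are N9 and C8 of the six-membered ring and N6, N1 and N4 of the azide chain, and the bonds that change at them are N9-N4, which forms, C8-N6, which gains double-bond character, N6-N1, which loses double-bond character as drawn, and N1-N4. The labelled atoms bear 0.35 e less charge, whatever its sign, at the transition state than at the reactant end of the path. Take 100 steps computed alike whose labelled atoms bear over 0.10 e less charge, signs aside, at the transition state: acetonitrile in the conductor-like model lowers the barrier in 31 of them, leaves it about the same in 36 and raises it in 33; this step is among the 36 with about the same barrier; in SMD acetonitrile leaves this step's barrier about the same.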